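The forecaster could see the drawn structures, the list of bonds that change, and the level and medium of the question; no energy, length or bond order lay before it. The reactant `C=C(C)CCC(=O)NN` is an open chain: a hydrazide group at one end, a methyl-bearing alkene at the other, and two methylene groups between them. With the labels on the reacting atoms it reads `C=[C:9](C)[CH2:1]C[C:6](=O)[NH:8]N`. C1 is the methylene carbon attached to the alkene carbon C9, C6 is the carbonyl carbon, and N8 is the nitrogen bound to C6. The products are `O=[C:6]1C[CH2:1]1` and `C=[C:9](C)[NH:8]N`. To get there, C1-C9 breaks and N8-C6 breaks, while C1-C6 forms and N8-C9 forms. The ketone product contains a three-membered ring made of C1, C6 and the methylene carbon between them. In the other product N8 stands on C9. At the transition state the reacting atoms C1, C6, N8 and C9 make up a ring of four atoms.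

From these structures alone the forecaster reasoned that none of the groups would help the exchange. It thought that N8 would be reluctant to leave C6. The forecaster judged that C9 would offer N8 no low-lying empty orbital to attack, and that the hydrazide nitrogen should be a poor nucleophile. A four-centre trade of two sigma bonds was expected to be unfavourable in its orbitals. The forecaster inferred that the barrier should lie close to the energy of the weaker breaking bond, with only partial compensation expected from the forming bonds. A very high barrier was therefore expected. The forecaster also assumed that closing a small-ring ketone would make the step strongly endothermic. It reasoned that the transition state should then look like the products and should sit late on the path. N8-C6 was expected to be stretched a long way toward rupture, and N8-C9 was expected to be fairly well developed but still clearly longer than a finished bond.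

The geometry comes before the energy. N8-C9 is the new bond to nitrogen, and the optimised saddle point has an N8-C9 distance of 1.50 Å at the transition state, against an N8-C9 distance of 1.40 Å at the product end of the path. The blind forecast of 1.85 Å for N8-C9 at the transition state was 0.35 Å too long. The amide bond starts from an N8-C6 distance of 1.37 Å at the reactant end of the path and the saddle point shows an N8-C6 distance of 1.56 Å at the transition state. On this amide bond, the forecast of 2.00 Å for N8-C6 was 0.44 Å too long. The two bonds at C1 are found with a C1-C6 distance of 2.23 Å and a C1-C9 distance of 2.24 Å. The structure is a true saddle point with a single imaginary frequency of 252i cm-1, and of the stretching of the four forming and breaking bonds in the imaginary mode, C1-C9 makes up 91%.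

How far each bond has come is counted in bond orders; bond orders are Wiberg bond orders in the IAO basis and charges are IAO charges, at B3LYP-D3(BJ)/def2-SVP. For the forming pair, N8-C9 stands at 79% of its change in bond order at the transition state, whereas C1-C6 stands at 16% of its change in bond order. For the breaking pair, C1-C9 stands at 64% of its change in bond order and N8-C6 stands at 37% of its change in bond order. Over all of them, on average the four forming and breaking bonds stand at 49% of their change in bond order. As to the place of the saddle point on the path, the blind forecast that the transition state would be late does not hold: the transition state is central.

There remains the energy, and for it a convention: the level is ωB97M-V/def2-TZVP//B3LYP-D3(BJ)/def2-SVP in the gas phase and the energies are given in electronic energy, unless something else is named; a barrier is counted from the minimum at the reactant end of the path. The step ends with a reaction energy of 55.9 kcal/mol in electronic energy between the minima at the two ends of the path at ωB97M-V/def2-TZVP//B3LYP-D3(BJ)/def2-SVP in the gas phase. The geometry level itself yields a barrier of 95.9 kcal/mol in electronic energy above the minimum at the reactant end of the path at B3LYP-D3(BJ)/def2-SVP in the gas phase. A second functional on the same structures has a barrier of 98.6 kcal/mol in electronic energy above the minimum at the reactant end of the path at M06-2X/def2-TZVP//B3LYP-D3(BJ)/def2-SVP in the gas phase. The reference level assigns the step a barrier of 99.3 kcal/mol in electronic energy above the minimum at the reactant end of the path at ωB97M-V/def2-TZVP//B3LYP-D3(BJ)/def2-SVP in the gas phase. The blind forecast of 85.0 kcal/mol for the barrier in electronic energy above the minimum at the reactant end of the path at ωB97M-V/def2-TZVP//B3LYP-D3(BJ)/def2-SVP in the gas phase was 14.3 kcal/mol too low.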